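Let us put the step on the board: `c1cc(ccc1C(Nc1c(cn(c(=O)n1)[C@H]1O[C@@H](SC1)CO)C)=O)-[c:6]1[n:9][n:3][c:2]([n:11][n:4]1)C.[CH:5]1CC[CH:1]=1>>c1cc(ccc1[C@:6]12[C@@H:1]3[C@H:5]([C@:2](C)([N:3]=[N:9]1)[N:11]=[N:4]2)CC3)C(=O)Nc1nc(=O)n(cc1C)[C@H]1O[C@H](CO)SC1`. We begin with the groups around the reacting atoms. The substrate holds a six-membered ring of four nitrogens and two carbons. C2 of that ring carries a methyl group, and C6 carries a benzene ring with an amide on it. N11 and N3 flank C2, while N4 and N9 flank C6. The cyclobutene is a four-membered ring, and its alkene carbons, C1 and C5, each bear one hydrogen.

The reaction is a cycloaddition of an alkene to a tetrazine, as far as the bicycle that still holds nitrogen.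

Reading the two sides against each other, we see that C6-C1 forms and C2-C5 forms. C1-C5 falls to a single bond. N4-C6, C6-N9, C2-N11 and C2-N3 each drop to a single bond as well. N11-N4 rises to a double bond, and so does N9-N3.

That leaves us with some open questions. Do the two new bonds have the same length at the saddle point? How far has each bond changed there? Which partner gives electrons? How large is the barrier, and where does the step end? A neural network potential named OrbMol v2 supplied both geometries and energies. The potential was fitted to ωB97M-V with def2-TZVPD. Energies and geometries both carry a correction from a small network taught on like steps at the potential's target DFT level.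

We take the lengths now. C2-C5 at the transition state, 2.12 Å, is shorter than C6-C1, 2.17 Å. In the bicycle, the computation returns C6-C1 at 1.55 Å at the path's product end and C2-C5 at 1.54 Å at the product end.

Next we need a measure of how far each bond has changed. The charges and the Wiberg bond orders were taken from GFN2-xTB. The two new bonds show a bond order of 0.28 for C6-C1 in the transition structure and a bond order of 0.31 for C2-C5. The alkene bond of the cyclobutene has a bond order of 1.52 for C1-C5. Between the nitrogens, we find a bond order of 1.54 for N11-N4 and a bond order of 1.55 for N9-N3. Around C6, the optimised structure shows a bond order of 1.24 for N4-C6 and a bond order of 1.22 for C6-N9. Around C2, it has a bond order of 1.23 for C2-N11 and a bond order of 1.23 for C2-N3.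

Now for the electrons: the cyclobutene has given up electron density at the saddle point, and the substrate has taken up electron density at the saddle point.

That brings us to the energies. Barriers are counted from the partners' complex, as gas-phase electronic energy. For the climb, the calculation arrives at a barrier that comes to 14.9 kcal/mol. For the bicycle, we write down a reaction energy of -23.8 kcal/mol between the minima at either end. The barrier is counted from a single conformer and arrangement of the partners, and a lower one may exist.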